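The structures of `c1coc(-[c:3]2nc[cH:4][n:8][n:1]2)c1.COB(OC)[C:9]#[CH:2]>>COB(OC)[c:9]1[cH:4]cn[c:3](-c2ccco2)[cH:2]1.[N:8]#[N:1]` place a furan ring on C3, bonded through the ring carbon next to its oxygen. In the six-membered ring of `c1coc(-[c:3]2nc[cH:4][n:8][n:1]2)c1`, C3 stands between N1 and another ring nitrogen that carries no label, N1 is bonded to N8, and N8 is bonded to C4, which carries a hydrogen. In `[CH:2]#[C:9]B(OC)OC`, C9 carries a boron atom with two methoxy groups and C2 carries a hydrogen. C3-C2 and C4-C9 are the new bonds, so the carbon bearing the furan ring meets the hydrogen-bearing alkyne carbon, and C4 meets the boron-bearing one. C3-N1 and N8-C4 break, and N1 and N8 leave as dinitrogen. The new six-membered ring keeps the furan ring on C3 and the boron group on C9.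

The saddle point and the minima on both sides were optimised at B3LYP-D3(BJ)/def2-SVP, and the other levels discussed here are single points on those structures. The step drawn here, read from left to right, is a Diels-Alder reaction of a triazine or pyridazine with an alkyne in which dinitrogen leaves in the same kinetic step. From the saddle point the path followed at this level leads down to the aromatic ring and dinitrogen and passes the bicyclic adduct's geometry without stopping at a minimum.

How high does the barrier stand at the geometry's own level, and how far does the number differ at each of the other levels? What do the same levels give for the energy of the whole step? As a convention for this discussion, unless the sentence names something else, read every energy as electronic energy at B3LYP-D3(BJ)/def2-SVP in the gas phase and every barrier as measured from the separated molecules.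

The shifts come first, level by level. With the functional of the geometry's own level on a different basis set, with B3LYP-D3(BJ)/def2-SVP as the reference, B3LYP-D3(BJ)/def2-TZVP//B3LYP-D3(BJ)/def2-SVP gives a barrier, counted from the separated molecules, that is 3.6 kcal/mol higher, in electronic energy in the gas phase. With a second functional on that same basis set, with B3LYP-D3(BJ)/def2-SVP as the reference, M06-2X/def2-TZVP//B3LYP-D3(BJ)/def2-SVP gives a barrier, counted from the separated molecules, that is 3.4 kcal/mol higher, in electronic energy in the gas phase. With a third functional, with B3LYP-D3(BJ)/def2-SVP as the reference, ωB97X-D/6-311+G(d,p)//B3LYP-D3(BJ)/def2-SVP gives a barrier, counted from the separated molecules, that is 3.7 kcal/mol higher, in electronic energy in the gas phase. With that third functional on the basis set of the geometry's own level, with B3LYP-D3(BJ)/def2-SVP as the reference, ωB97X-D/def2-SVP//B3LYP-D3(BJ)/def2-SVP gives a barrier, counted from the separated molecules, that is 1.9 kcal/mol higher, in electronic energy in the gas phase.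

The barriers themselves stand in the same order of levels. With the saddle point and the minima on both sides kept as optimised at B3LYP-D3(BJ)/def2-SVP, the barrier in electronic energy above the separated molecules in the gas phase comes to 19.5 kcal/mol at B3LYP-D3(BJ)/def2-SVP, 23.1 kcal/mol at B3LYP-D3(BJ)/def2-TZVP, 22.9 kcal/mol at M06-2X/def2-TZVP, 23.2 kcal/mol at ωB97X-D/6-311+G(d,p) and 21.4 kcal/mol at ωB97X-D/def2-SVP.

The energy of the whole step remains, from the triazine and the alkyne to the new ring and dinitrogen. The geometry's own level assigns the step a -93.7 kcal/mol reaction energy in electronic energy between the separate, relaxed molecules of the two sides at B3LYP-D3(BJ)/def2-SVP in the gas phase. Beside it stands a -92.6 kcal/mol reaction energy in electronic energy between the separate, relaxed molecules of the two sides at B3LYP-D3(BJ)/def2-TZVP//B3LYP-D3(BJ)/def2-SVP in the gas phase. The next entry is a -94.9 kcal/mol reaction energy in electronic energy between the separate, relaxed molecules of the two sides at M06-2X/def2-TZVP//B3LYP-D3(BJ)/def2-SVP in the gas phase. Then comes a -95.2 kcal/mol reaction energy in electronic energy between the separate, relaxed molecules of the two sides at ωB97X-D/6-311+G(d,p)//B3LYP-D3(BJ)/def2-SVP in the gas phase. The last entry is a -96.0 kcal/mol reaction energy in electronic energy between the separate, relaxed molecules of the two sides at ωB97X-D/def2-SVP//B3LYP-D3(BJ)/def2-SVP in the gas phase.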